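A: Start with what the forecaster had in hand: the two drawn structures, the bonds that change, the level and the medium. It had no geometry of the saddle point and no energy. The reactant is `C[c:3]1[cH:8][o:6][c:4](N)[cH:5]1`, a five-membered ring with the amino group on C4 and the methyl group on C3. The product is the open chain `CC(=C=CN)C=O`.

B: Read me the changes off the drawing.

A: H5 leaves C5, so C5-H5 breaks. On the neighbouring carbon C4-H5 forms. The ring opens where O6-C4 breaks. O6 ends as the oxygen of the aldehyde group on C8.

B: How did the forecaster get from there to a barrier?

A: The forecaster reasoned that the ring's special stabilisation would be given up while a hydrogen has to migrate. It expected the cost to be high on both counts. The forecaster thought the amino group on C4 would support the carbon that parts with oxygen, and it expected this to trim the barrier relative to an unsubstituted ring. The methyl group was expected to add next to nothing.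

B: And the geometry at the top?

A: The forecaster pictured the hydrogen about midway between its two carbons, with the new bond to C4 expected to be still somewhat long. The carbon-oxygen bond should be considerably stretched yet still holding. Overall the forecaster judged that the saddle point would lie between the two ends, a central one.

B: Then the lengths. Where is H5?

A: The optimised saddle point has C4-H5 at 1.22 Å at the transition state, against C4-H5 at 1.10 Å at the product end of the path. The blind forecast of 1.35 Å for C4-H5 at the transition state was 0.13 Å too long, which counts as a hit.

B: What about the bond it leaves?

A: That one stands with C5-H5 at 1.50 Å, and of the stretching of the three forming and breaking bonds in the imaginary mode, C5-H5 makes up 81%.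

B: Now the ring bond to oxygen.

A: It starts with O6-C4 at 1.35 Å at the reactant end of the path, and the saddle point keeps O6-C4 at 1.42 Å at the transition state. On that distance, the forecast of 1.85 Å for O6-C4 was 0.43 Å too long.

B: How far has each bond come? Say how you count.

A: A convention to begin with: by bond order is meant the Wiberg bond order in the IAO basis, by charge the IAO charge, at B3LYP-D3(BJ)/def2-SVP. Counted so, C4-H5 stands at 66% of its change in bond order at the transition state, and C5-H5 stands at 70% of its change in bond order. For the ring bond, O6-C4 stands at 16% of its change in bond order.

B: Which sequence does the whole path show?

A: Along the path O6-C4 lags behind C5-H5, and the path runs in two stages through a single transition state, with no minimum between them.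

B: And the mean over the three?

A: On average the three forming and breaking bonds stand at 51% of their change in bond order at the transition state. As to where the saddle point lies, the blind forecast that the transition state would be central holds: the saddle point is central.

B: That leaves the energies. Which convention?

A: Unless something else is named, an energy here is an electronic energy at ωB97M-V/def2-TZVP on geometries from B3LYP-D3(BJ)/def2-SVP in the gas phase, and a barrier is counted from the minimum at the reactant end of the path. The open chain comes with a reaction energy in electronic energy between the minima at the two ends of the path at ωB97M-V/def2-TZVP//B3LYP-D3(BJ)/def2-SVP in the gas phase that comes to 34.6 kcal/mol.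

B: How high is the climb?

A: The calculation finds a barrier of 70.5 kcal/mol in electronic energy above the minimum at the reactant end of the path at ωB97M-V/def2-TZVP//B3LYP-D3(BJ)/def2-SVP in the gas phase. The blind forecast of 63.0 kcal/mol for the barrier in electronic energy above the minimum at the reactant end of the path at ωB97M-V/def2-TZVP//B3LYP-D3(BJ)/def2-SVP in the gas phase was 7.5 kcal/mol too low.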